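The bonds to be made and broken are read from the reaction `COC(=O)C[N+:7](=[CH2:5])[O-:4].O=C1OC[CH:9]=[CH:6]1>>COC(=O)C[N:7]1[CH2:5][C@H:6]2C(=O)OC[C@H:9]2[O:4]1`. As drawn, from left to right, this step is a 1,3-dipolar cycloaddition of a nitrone to an alkene. Two bonds form, C5-C6 and O4-C9, and no pair of atoms bonded on the left is parted on the right. C5-N7 drops to a single bond, and C6-C9 drops to a single bond. The nitrone on the left has a methylene end at C5, with two hydrogens on that carbon. N7 bears the formal positive charge and a methylene group that leads to a methyl ester, and O4 bears the formal negative charge. The alkene partner is an unsaturated lactone with a five-membered ring. C6 and C9 each carry one hydrogen; C6 is bonded to the carbonyl carbon of the lactone, and C9 to the ring methylene group next to the ring oxygen. The product on the right has no formal charge at N7 or O4. Its new five-membered ring runs through N7, C5, C6, C9 and O4 and shares the C6-C9 edge with the lactone ring. C6 and C9 are the two stereocentres of the product. Electronic energies in the gas phase are used throughout; the geometries come from B3LYP-D3(BJ)/def2-SVP and stay the same at both levels; each reaction energy is taken between the separate, relaxed molecules of the two sides. From B3LYP/def2-SVP to B3LYP-D3(BJ)/def2-SVP this step's reaction energy goes from -23.5 kcal/mol to -33.8 kcal/mol; the shift is -10.3 kcal/mol. Within the class, over 482 counted steps, the shift has its median at -7.4 kcal/mol; -9.0 kcal/mol to -6.1 kcal/mol holds eight of ten; this step is among those counted and lies under that span. For a further step of this class, the reaction energy at B3LYP-D3(BJ)/def2-SVP is estimated as the one at B3LYP/def2-SVP less 7.4 kcal/mol, with a margin of 1.6 kcal/mol, as far as that span reaches from the median; such a margin covers the move from one level to the other and says nothing of the error left at the second. Worked on this step, -23.5 kcal/mol less 7.4 kcal/mol makes -30.9 kcal/mol; the value computed at B3LYP-D3(BJ)/def2-SVP is -33.8 kcal/mol; the difference, 2.9 kcal/mol, is outside the margin.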